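The forecaster thought of one compact event on seeing the two structures. The reaction as drawn is `[C@@H]1(C(C(C[C@@H]2[C@]1(C)CCCC2(C)C)=O)=C)C[CH:3]=[O:6].C1C[C@H]([N:7]([C:4]2CCCC[CH:1]=2)C1)[C:11]([OH:9])=O>>[C:11](=O)([C@@H]1CCC/[N+:7]1=[C:4]1/[C@@H:1]([C@@H:3](C[C@@H]2[C@@]3([C@@H](CC(=O)C2=C)C(C)(CCC3)C)C)[OH:6])CCCC1)[O-:9]`. In the substrate, C3 is the aldehyde carbon and O6 its oxygen. Its partner, the cyclohexanone proline enamine, bears N7 on C4, has a double bond between C4 and C1, and carries a carboxylic acid group whose O9 bears H9. Two bonds form, C3-C1 and O6-H9, and H9-O9 breaks. C4-C1 turns into a single bond, N7-C4 turns into a double bond and C3-O6 becomes a single bond. In the product, N7 carries a positive charge and O9 a negative one. In kind, the step is an addition of a proline enamine to an aldehyde.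

The forecaster reasoned that the nitrogen lone pair would push electron density through the enamine into C1. It judged C3 to be open to attack, with a methylene group between that carbon and the decalin. The forecaster assumed a close contact of the acid proton with the aldehyde oxygen in the starting pair. That contact should polarise the carbonyl group and should ease the intrinsic demand. Against this, the gas phase should offer no stabilisation for the charge separation at the iminium and carboxylate ends. The forecaster thought the internal proton transfer essential. Some further cost should arise from organising the ring-like transition state. In the forecaster's view these items gave one estimate for the barrier. The forecaster expected C3-C1 at the saddle point to be fairly advanced but long, as for an enamine adding to an activated carbonyl group. The proton should lie between the two oxygens because charge should build on O6 as the carbon-carbon bond forms. The forecaster weighed the strength of the acid against a very basic nascent alkoxide and expected H9 to be shifted towards O6 short of complete transfer.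

The source of the structures and energies is OrbMol v2, a neural network potential. Counting starts at the partners' complex, in gas-phase free energy (low modes treated after Grimme, 1 atm and 298 K). The calculation assigns this step a barrier of 16.5 kcal/mol. The blind forecast of 12.0 kcal/mol for the barrier turned out 4.5 kcal/mol too low. The same step has a reaction energy that comes to 3.2 kcal/mol from start to end of the path. A single conformer and arrangement of the partners was followed, and a lower one may exist.

Next comes the geometry of the saddle point. GFN2-xTB supplied the Wiberg bond orders. The new carbon-carbon contact shows a bond order of 0.42 for C3-C1 in the transition state and C3-C1 at 2.00 Å at the transition state. The forecast of 2.00 Å for C3-C1 came out right to the printed digit. The product has C3-C1 of length 1.58 Å at the product end. Within the enamine unit, the optimised saddle point has a bond order of 1.34 for C4-C1 in the transition state and a bond order of 1.37 for N7-C4. The aldehyde unit contributes a bond order of 1.41 for C3-O6, and the carboxyl group contributes a bond order of 1.26 for O9-C11.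

That leaves the proton. In the reactants, H9 is bound to O9, with H9-O9 measuring 0.98 Å at the path's reactant end. The saddle point has an H9-O9 length of 1.08 Å in the transition state and a bond order of 0.57 for H9-O9. On the receiving oxygen, the same structure has a bond order of 0.26 for O6-H9 and O6-H9 at 1.36 Å at the transition state. The forecast of 1.30 Å for O6-H9 lay 0.06 Å too short. The potential imitates ωB97M-V/def2-TZVPD. To agree with DFT on steps of this kind, the energy of the saddle point was lowered by three tenths of a kcal/mol.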